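Which bonds have to be made and broken in `C[C@@H:1]1[O:3][C:9](=O)[CH2:6][CH:8]=[C:7]1c1cc(F)cc(F)c1>>C/[CH:1]=[C:7](/c1cc(F)cc(F)c1)[CH:8]=[CH2:6].O=[C:9]=[O:3]`? Two bonds break, C6-C9 and C1-O3, and both belong to the six-membered ring of the reactant, a cyclic ester whose ring runs C1, O3, C9, C6, C8, C7 and back to C1. No bond forms between atoms that were apart: the bonds to be made are three double bonds, each on a pair of atoms already joined.

What do the atoms at the broken bonds become? C6-C8 rises to a double bond, and C6 ends as the methylene end of the diene, with both its hydrogens. C7-C1 rises to a double bond, and C1 changes from a stereocentre bearing the methyl group to a doubly bonded carbon that still bears it. O3-C9 rises to a double bond, and C9, which already holds one carbonyl oxygen, leaves as carbon dioxide.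

What happens to the double bond of the ring? C8-C7 drops to a single bond, and in the diene it links the two new double bonds, C6-C8 and C7-C1. The aryl group stays on C7, and its two fluorine atoms stand meta to the carbon that joins it to C7.

Does any hydrogen move? No bond to hydrogen changes: C6 keeps two hydrogens, C8 one and C1 one. All six bond changes belong to one step, and one saddle point joins the reactant to the diene and carbon dioxide.

No structure was relaxed in a solvent: each number there rests on single points at the gas-phase geometries and is set against the gas phase; energies are electronic, at B3LYP-D3(BJ)/def2-SVP, the barrier counted from the minimum at the reactant end of the path; 0.5 kcal/mol or less counts as about the same. The calculation gives this step a barrier of 44.6 kcal/mol in the gas phase.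

Acetonitrile lowers the barrier by 1.6 kcal/mol in the conductor-like model and lowers it by 1.2 kcal/mol in SMD. Toluene lowers the barrier by 0.8 kcal/mol in the conductor-like model and lowers it by 0.5 kcal/mol in SMD: the second counts as about the same as in the gas phase. Acetonitrile leaves the barrier 0.8 kcal/mol below where toluene leaves it, both in the conductor-like model.

Charges are IAO charges. The labelled atoms are the ring atoms of the reactant as drawn, C1, O3, C9, C6, C8 and C7, where C6-C9 and C1-O3 break, C6-C8, C7-C1 and O3-C9 rise to double bonds, and C8-C7 drops to a single bond. At the transition state the labelled atoms bear about as much charge, signs aside, as at the reactant end of the path. Of every 100 steps computed alike whose labelled atoms bear about as much charge, signs aside, at the transition state, acetonitrile in the conductor-like model lowers the barrier in 46, leaves it about the same in 36 and raises it in 18: this step is one of the 46 with the lower barrier; in SMD acetonitrile lowers this step's barrier.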